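`O=c1[nH]c2ccc(Cl)cc2c(-c2ccccc2Cl)c1CCO[C:3](=O)[CH:6]1[CH2:1][CH2:5][N:9]([C:2](=O)[CH3:4])[CH2:8][CH2:7]1`

The part that moves is the piperidine ring at the far end of the ester tail, traced here by C8-C7-C6-C1-C5-N9: `O=c1[nH]c2ccc(Cl)cc2c(-c2ccccc2Cl)c1CCO[C:3](=O)[CH:6]1[CH2:1][CH2:5][N:9]([C:2](=O)[CH3:4])[CH2:8][CH2:7]1`. The motion is a piperidine ring leaving its chair. C6 holds the ester carbon C3, and N9, straight across the ring, holds the acetyl carbon C2 with its methyl C4, while the quinolinone and the chlorophenyl ring hang off the other end of the tether. The chair is the one in which C3 on C6 is equatorial. Behind energies and structures stands OrbMol v2, which is a neural network potential.

Looking only at the drawing, the forecaster took N9 for an amide nitrogen, nearly flat, with C2 lying near the local ring plane, and reasoned that this end of the ring already resembled the half-flattened shape needed on the way out of the chair. With one axial-hydrogen contact gone and some torsional strain removed, the forecaster placed the barrier slightly below that of a plain carbocyclic ring of the same size. The amide was expected to stay planar throughout and keep its resonance, while the acetyl methyl C4 and the carbonyl oxygen pressed on C5 and C8 from either side, with those contacts changing only modestly as the ring twisted. C3 was judged to start in the best position on C6 and to settle sideways, pseudo-equatorial, in the twist-boat at little cost, perhaps rotating a little during the passage to ease contact with the hydrogens on C1 and C7. The quinolinone and chlorophenyl portion, at the end of its flexible tether, was taken for a spectator, although folding in the gas phase might shift the energy a little. The final call put the twist-boat a moderate climb above the chair, with the barrier well above the twist-boat.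

Now to the calculation. The ring begins as a chair and ends as a twist-boat. The measure is gas-phase electronic energy, from the starting minimum, except where stated. On this path the ring climbs to a saddle point 8.3 kcal/mol above the start in electronic energy and faces a free energy barrier of 7.9 kcal/mol at 298 K (low modes after Grimme). The barrier rests on a single initial conformer. The guess for the barrier in electronic energy, 10.0 kcal/mol, ended up 1.7 kcal/mol too high. The end lies 5.4 kcal/mol above the start in electronic energy. The guess for end minus start in electronic energy, 5.0 kcal/mol, was 0.4 kcal/mol too low. In free energy at 298 K, the end minus the start is 4.8 kcal/mol. Once there, the ring sits behind a barrier of 2.9 kcal/mol in electronic energy for the way back. The potential approximates ωB97M-V in def2-TZVPD. The ring's puckering amplitude is 0.56 Å in the chair, 0.59 Å at the top and 0.76 Å in the twist-boat. In the chair the sum of the three bond angles at N9 is about 360°, at the top 360°, in the twist-boat about 360°. At the top the tilt about C2-N9, counted from flat, comes to about 5°. Other ways out of this chair, and the other chair, were not computed.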